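The bonds to be made and broken can be read from the reaction as drawn, `C[C:5]#[N+:7][S-:9].C[C:4]1=[CH:2]CCCC1=O>>C[C:5]1=[N:7][S:9][C@@H:2]2CCCC(=O)[C@:4]12C`: C5-C4 and S9-C2 form, while C5-N7 goes from a triple to a double bond and C4-C2 drops to a single bond. One partner, `C[C:5]#[N+:7][S-:9]`, holds the three-atom unit C5, N7, S9. C5 bears a methyl group, N7 stands in the middle with a formal positive charge, and S9 is the terminal atom with a formal negative charge. The other partner, `C[C:4]1=[CH:2]CCCC1=O`, is a six-membered ring ketone whose one carbon-carbon double bond is C4-C2. C4 carries a methyl group and is joined directly to the carbonyl carbon, whereas C2 carries a hydrogen and is joined to a ring methylene group.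

The two ends of the three-atom unit meet the two carbons of that double bond, and the drawing fixes the orientation: C5 goes to C4, the carbon bearing the methyl group, and S9 goes to C2, the carbon bearing the hydrogen. The result is `C[C:5]1=[N:7][S:9][C@@H:2]2CCCC(=O)[C@:4]12C`, in which C5, N7, S9, C2 and C4 make up a new five-membered ring. The formal charges on N7 and S9 are gone in this structure, and N7 is doubly bonded to C5 and singly bonded to S9. The new ring shares its edge between C4 and C2 with the six-membered ring, which keeps its ketone. C4 ends up joined to four carbons: the methyl carbon, the carbonyl carbon, C2 and C5. C2 is joined to S9, C4, a methylene carbon and its hydrogen, and both atoms are stereocentres in the product as drawn. Both new bonds form in the same step, across one saddle point. What that step costs is the question to put to the calculation.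

Energies are electronic, at B3LYP-D3(BJ)/def2-SVP; the barrier is counted from the complex of the two partners; each number in a solvent rests on single points at the gas-phase geometries and is set against the gas phase; 0.5 kcal/mol or less counts as about the same. The calculation gives this step a barrier of 13.0 kcal/mol in the gas phase. For acetonitrile, the conductor-like model raises the barrier by 1.2 kcal/mol; SMD raises it by 1.7 kcal/mol. For toluene, the conductor-like model raises the barrier by 0.6 kcal/mol; SMD raises it by 1.3 kcal/mol. Acetonitrile leaves the barrier 0.6 kcal/mol above where toluene leaves it, both in the conductor-like model. Charges are IAO charges. The labelled atoms are C5, N7 and S9 of the three-atom unit and C2 and C4 of the ring ketone; at them C5-C4 and S9-C2 form, C5-N7 goes from a triple to a double bond, and C4-C2 drops to a single bond. Signs aside, the labelled atoms bear about as much charge at the transition state as at the reactant end of the path. Of every 100 steps computed alike whose labelled atoms bear about as much charge, signs aside, at the transition state, acetonitrile in the conductor-like model lowers the barrier in 48, leaves it about the same in 35 and raises it in 17: this step is one of the 17 with the higher barrier; in SMD acetonitrile raises this step's barrier.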